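On seeing `O=[C:5]1[CH2:4]/[C:8](=C\Cc2ccccc2)[O:6]1`, the forecaster thought of a four-membered ring that would split across two opposite bonds in one event. The drawn structures fix what has to happen. C4 is the ring methylene, C5 the carbonyl carbon, O6 the ring oxygen, and C8 the ring carbon that carries the exocyclic double bond toward the benzyl group. C4-C5 breaks and O6-C8 breaks. C5 and O6 leave with the carbonyl oxygen as `O=C=O`, with C5-O6 becoming a double bond, while C4-C8 rises to a double bond and makes C8 the middle carbon of the allene `C=C=CCc1ccccc1`.

The forecaster reasoned that the two ring bonds would not stretch equally. It reasoned that pulling O6 away from C8 would leave a cation-like carbon supported by the neighbouring double bond (a mistake, since C8 is part of that double bond and a vinyl cation gets no such support), while the oxygen would join a carboxylate-like unit. Breaking the methylene-to-carbonyl bond was mistakenly expected to put charge on a carbon with nothing to support it (C4 is in fact allylic, and C5 bears oxygen), so the forecaster expected that bond to be the less stretched of the two at the saddle point. The benzyl group was expected to act mainly as a spectator. The forecaster assumed that opening the small ring and forming carbon dioxide would make the step release energy, and it reasoned that this would place the transition state in the middle of the path. The forecaster argued that the climb should still be costly, since two sigma bonds would break with few new bonds to pay for them.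

The geometry comes first. In the optimised ring the calculation finds C4-C5 at 1.53 Å at the reactant end of the path and O6-C8 at 1.41 Å. The saddle point, which carries a single imaginary frequency of 837i cm-1, has C4-C5 at 1.81 Å at the transition state. For this carbon-carbon distance, the forecast of 1.95 Å for C4-C5 came out 0.14 Å too long, which counts as a hit. Across the ring, the same structure shows O6-C8 at 2.12 Å. The forecast of 2.10 Å for O6-C8 came out 0.02 Å too short, which counts as a hit.

Lengths say how stretched a bond is; how much bonding remains is a separate question. For what follows, bond orders are Wiberg bond orders in the IAO basis and charges are IAO charges, at B3LYP-D3(BJ)/def2-SVP. The breaking bonds keep a bond order of 0.53 for C4-C5 at the transition state and a bond order of 0.21 for O6-C8. The bonds that remain in the two fragments stand at a bond order of 1.31 for C4-C8 and a bond order of 1.49 for C5-O6. C4-C5 has covered 44% of the way to its product bond order, whereas O6-C8 has covered 78% of the way to its product bond order. The unevenness is expressed by a synchronicity of 0.71 at the transition state, and the path has a single stage. The ring oxygen carries a charge of -0.33 e on O6 at the reactant end of the path and a charge of -0.50 e on O6 at the transition state. The motion across the saddle is shared differently: of the stretching of the two breaking bonds in the imaginary mode, C4-C5 makes up 62%. Averaging the bonds, on average the two breaking bonds stand at 61% of their change in bond order at the transition state. As to where the saddle point lies along the path, the blind forecast that the transition state would be central does not hold: this is a late transition state.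

The energies remain, and their convention is this: what follows is electronic energy at PBE0-D3(BJ)/def2-TZVP on geometries from B3LYP-D3(BJ)/def2-SVP in the gas phase wherever nothing else is named, with each barrier counted from the reactant at its lowest located minimum. The balance of the step is a reaction energy of 4.2 kcal/mol in electronic energy between the separate, relaxed molecules of the two sides at PBE0-D3(BJ)/def2-TZVP//B3LYP-D3(BJ)/def2-SVP in the gas phase. A surrounding medium was also tested: going from the gas phase to the SMD (solvation model based on density) continuum model of toluene at B3LYP-D3(BJ)/def2-SVP, in electronic energy, lowers the barrier, counted from the reactant at its lowest located minimum, by 1.1 kcal/mol. In the other solvent, going from the gas phase to the SMD (solvation model based on density) continuum model of acetonitrile at B3LYP-D3(BJ)/def2-SVP, in electronic energy, lowers the barrier, counted from the reactant at its lowest located minimum, by 2.3 kcal/mol. Other functionals on the same structures yield a barrier of 47.5 kcal/mol in electronic energy above the reactant at its lowest located minimum at B3LYP-D3(BJ)/def2-SVP in the gas phase. A further one yields a barrier of 54.6 kcal/mol in electronic energy above the reactant at its lowest located minimum at M06-2X/6-31G(d)//B3LYP-D3(BJ)/def2-SVP in the gas phase. The height of the climb out of the ring is then a barrier of 49.5 kcal/mol in electronic energy above the reactant at its lowest located minimum at PBE0-D3(BJ)/def2-TZVP//B3LYP-D3(BJ)/def2-SVP in the gas phase. The blind forecast of 39.0 kcal/mol for the barrier in electronic energy above the reactant at its lowest located minimum at PBE0-D3(BJ)/def2-TZVP//B3LYP-D3(BJ)/def2-SVP in the gas phase came out 10.5 kcal/mol too low.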